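I start with the drawing, and I read it atom by atom: `CCC(=O)[C:4]1=[CH:8][C:9](=O)[CH2:6]1>>CCC(=O)[C:4]([CH:8]=[C:9]=O)=[CH2:6]`

The reactant has a four-membered ring. Its ring members are C4, C8, C9 and C6. C4 and C8 share the ring double bond. C4 carries the propanoyl group, a carbonyl next to the ring with an ethyl tail. C8 carries one hydrogen and nothing else. C9 carries the ring's carbonyl oxygen. C6 is a methylene, bonded to C9 and to C4. That makes two carbonyl groups in the molecule, one inside the ring and one outside.

As drawn, from left to right, this step is an electrocyclic ring opening of a cyclobutenone to a vinylketene.

Now I list the changes in the drawing. One bond breaks: C9-C6. The ring is gone on the right-hand side. C9-C8 rises to a double bond. C4-C6 rises to a double bond. C8-C4 drops to a single bond. On the right, the chain runs from the methylene end C6 through C4 and C8 to C9, and C9 holds its oxygen as the ketene end. The propanoyl group stays on C4 on both sides, and its bonds are untouched in the drawing.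

I have the bonds. Now I follow the path, and I need my terms in place.

The setting, unless another is named: electronic energy, B3LYP-D3(BJ)/def2-SVP, the gas phase, with a barrier measured from the minimum at the reactant end of the path. By bond order is meant the Wiberg bond order in the IAO basis.

I keep my eye on one bond: C9-C6. 4% into the stretch of the path in which the bonds change, the electronic energy at B3LYP-D3(BJ)/def2-SVP in the gas phase stands at 7.5 kcal/mol above the minimum at the reactant end of the path; C9-C6 is 1.68 Å long (bond order 0.86).

How high is the top of the path? The calculation puts the step at a 24.2 kcal/mol barrier at B3LYP-D3(BJ)/def2-SVP in the gas phase, in electronic energy, above the minimum at the reactant end of the path. Right beside it stands a 27.1 kcal/mol barrier at ωB97M-V/def2-TZVP//B3LYP-D3(BJ)/def2-SVP in the gas phase, in electronic energy, above the minimum at the reactant end of the path.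

Where on the path does C9-C6 make its change? C9-C6 has made half of its change by 51% of the stretch of the path in which the bonds change.

Where does the transition state lie? The transition state is reached at 54% of that stretch.

Is that transition state early, central or late? Early or late is judged here by the bond order: the breaking bond has come 54% of its way at the transition state (early under 40%, late over 60%), which makes it central; the place on the way, in per cent of the stretch, is a second measure.

I commit to that and go on. Now C9-C6 again, on the other side of the transition state. 98% into the stretch of the path in which the bonds change, the electronic energy at B3LYP-D3(BJ)/def2-SVP in the gas phase stands at 8.6 kcal/mol above the minimum at the reactant end of the path; C9-C6 is 2.43 Å long (bond order 0.11).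

From the point at 98% of that stretch the energy has 16.4 kcal/mol yet to fall to the minimum at the product end of the path. The step as a whole has a reaction energy of -7.8 kcal/mol at B3LYP-D3(BJ)/def2-SVP in the gas phase, in electronic energy, between the minima at the two ends of the path.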